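Do the two new carbon-carbon bonds of this step form in unison, or does one of them move on its own? The reaction as drawn is `O=[C:7]=[C:1](F)F.C[C:3]#[C:5]C#N>>C[C:3]1=[C:5](C#N)[C:1](F)(F)[C:7]1=O`. As drawn, from left to right, this step is a [2+2] cycloaddition of a ketene with an alkyne to a cyclobutenone. Partner A is `O=[C:7]=[C:1](F)F`, which bears C1 and C7, and partner B is `C[C:3]#[C:5]C#N`, which bears C3 and C5. In partner A, C7 carries the oxygen and is doubly bonded to C1, which bears two fluorine atoms. In partner B, the triple bond C3-C5 carries a methyl group on C3 and a cyano group on C5. The drawing pairs the atoms: C1-C5 forms and C7-C3 forms, and the product holds a four-membered ring. In the same step C1-C7 drops to a single bond and C3-C5 drops to a double bond. The two new bonds differ in their surroundings: one joins the fluorine-bearing carbon to the cyano-bearing carbon, the other joins the carbonyl carbon to the methyl-bearing carbon. Does this difference show up in the geometry of the saddle point?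

The optimised saddle point has lengths of 2.82 Å for C1-C5 and 1.98 Å for C7-C3 at the transition state. The product end of the path has C1-C5 at 1.53 Å at the product end of the path and C7-C3 at 1.51 Å. Bond orders are Wiberg bond orders in the IAO basis and charges are IAO charges, at B3LYP-D3(BJ)/def2-SVP. In terms of bond order, how far has each new bond come? C7-C3 stands at 34% of its change in bond order at the transition state, while C1-C5 stands at 9% of its change in bond order. Along the path C7-C3 changes before C1-C5, and the path runs in two stages through a single transition state, with no minimum between them. The saddle point is early. The motion across it has a single imaginary frequency of 399i cm-1, and of the stretching of the two forming bonds in the imaginary mode, C7-C3 makes up 98%. Which way does charge pass between the partners? Partner B has given up 0.12 e of charge at the transition state, and partner A has taken up 0.12 e of charge at the transition state.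

How high is the climb to this point? Unless something else is named, barriers are counted from the complex of the two partners and given in free energy (harmonic, 1 M), in the gas phase, at ωB97M-V/def2-TZVP//B3LYP-D3(BJ)/def2-SVP. The calculation gives a barrier of 19.3 kcal/mol in free energy (harmonic, 1 M) above the complex of the two partners at ωB97M-V/def2-TZVP//B3LYP-D3(BJ)/def2-SVP in the gas phase. What does it cost to bend each partner into shape? The electronic distortion energy of partner A at B3LYP-D3(BJ)/def2-SVP in the gas phase, 13.1 kcal/mol, is larger than that of partner B, 4.3 kcal/mol. The 13.1 kcal/mol of electronic energy to distort partner A, the 4.3 kcal/mol of electronic energy to distort partner B and the electronic interaction energy of -10.6 kcal/mol between them add up to the barrier of 6.8 kcal/mol in electronic energy above the separated molecules at B3LYP-D3(BJ)/def2-SVP in the gas phase. Where does the step end? The path closes with a -59.0 kcal/mol reaction energy in free energy (harmonic, 1 M) between the minima at the two ends of the path at ωB97M-V/def2-TZVP//B3LYP-D3(BJ)/def2-SVP in the gas phase.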